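Take the drawing at its word: `O=c1[nH]c2ccc(Cl)cc2c(-c2ccccc2Cl)c1C[CH:7]=[O:9].c1ccc(N2N=C3CCCN3[C:2]2)cc1.CO>>O=c1[nH]c2ccc(Cl)cc2c(-c2ccccc2Cl)c1C[C@H:7]([O-:9])[c:2]1n2c(n[n+]1-c1ccccc1)CCC2.CO`. What sits on the reacting atoms? C7 is an aldehyde carbon: it carries O9, one hydrogen and a methylene group, and that methylene stands on a ring carbon next to the ring carbonyl. C2 is the carbene carbon of the phenyltriazolylidene, flanked by two nitrogens, one bearing a phenyl group, the other a ring-fusion nitrogen. The phenyltriazolylidene is a fused pair of five-membered rings. The methanol appears unchanged on both sides of the drawing. In kind, the step is an addition of an N-heterocyclic carbene to an aldehyde, with methanol beside the oxygen.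

Which bonds have to change? C7-C2 is a new bond, and O9-C7 turns into a single bond. In the product O9 carries a formal negative charge and the nitrogen bearing the phenyl group a formal positive one.

What has to be known before anything is claimed? How close do C7 and C2 stand at the transition state? The optimised structure shows a C7-C2 separation of 2.10 Å at the saddle point, beside C7-C2 at 1.54 Å at the product end of the path. How much bond is there at that distance, and how much of the carbon-oxygen double bond remains? For that, Wiberg bond orders come from GFN2-xTB. The calculation shows a C7-C2 bond order of 0.38 at the transition state, with an O9-C7 bond order of 1.59.

Two questions are open: what is the barrier, and where does the step finish? For both, the zero is the minimum at the start of the path, with gas-phase electronic energy; in that minimum the molecules lie together as one complex. Both geometries and energies come from a neural network potential, OrbMol v2. The potential approximates ωB97M-V/def2-TZVPD. The electronic energies were corrected by a small network trained on related steps at the potential's target DFT level. The step faces a 1.2 kcal/mol barrier. It closes with a -10.1 kcal/mol reaction energy, between the two end minima, where the products remain together as one complex. The start is one located arrangement of the partners, in one conformer, which need not be the lowest. The drawing leaves out a hydrogen bond from a hydroxyl hydrogen of the methanol to O9, present at all three points. One barrier of the step, forward or back, is near the error of the method.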